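In the reaction `N#CC[C:9](CC#N)=[S+:2][O-:1].FC(F)(F)C[C:6]#[CH:5]>>N#CC[C:9]1(CC#N)[S:2][O:1][CH:5]=[C:6]1CC(F)(F)F`, the reacting carbon C9 carries two cyanomethyl groups, each a methylene group joined to a cyano group, and the alkyne carbon C6 carries a methylene group joined to a trifluoromethyl group, while its neighbour C5 is the terminal alkyne carbon and bears one hydrogen. The step drawn here, read from left to right, is a 1,3-dipolar cycloaddition of a sulfine (a thiocarbonyl oxide) to an alkyne. The sulfine `N#CC[C:9](CC#N)=[S+:2][O-:1]` has a chain of three heavy atoms: C9 doubly bonded to S2, and S2 singly bonded to O1. As drawn, S2 has a formal positive charge and O1 a formal negative charge, and the whole molecule is neutral. C9 has no hydrogen; its three neighbours are S2 and the two methylene carbons. Its partner `[CH:5]#[C:6]CC(F)(F)F` is a terminal alkyne with a triple bond between C6 and C5. The two cyano groups and the trifluoromethyl group stand outside the reacting atoms and appear unchanged in the product. The ends of the chain, C9 and O1, meet the two alkyne carbons: C9 bonds to C6, the carbon with the substituent, and O1 bonds to C5, the carbon with the hydrogen. Two bonds form, C9-C6 and O1-C5. C9-S2 drops to a single bond, and the triple bond C6-C5 becomes a double bond. At the saddle point the reacting atoms form a ring of five atoms. The product `N#CC[C:9]1(CC#N)[S:2][O:1][CH:5]=[C:6]1CC(F)(F)F` holds a new ring that runs C9, S2, O1, C5, C6 and back to C9; the formal charges are gone, and C9 is now a saturated ring carbon. Counted from the separated molecules: electronic energies, gas phase, geometries from B3LYP-D3(BJ)/def2-SVP throughout. The barrier of this step: 12.4 kcal/mol at B3LYP-D3(BJ)/def2-SVP; 20.7 kcal/mol at B3LYP-D3(BJ)/def2-TZVP; the move, +8.3 kcal/mol. The class's own record, 511 steps computed alike: a median move of +8.2 kcal/mol, eight of ten from +6.9 kcal/mol to +9.8 kcal/mol: this step lies inside that span. What to allow for on a next step of this class computed alike: 1.6 kcal/mol around the barrier at B3LYP-D3(BJ)/def2-SVP with the class's median added, as in eight of ten or more of these steps. On this step itself 12.4 kcal/mol with the median added gives 20.6 kcal/mol, 0.1 kcal/mol from the 20.7 kcal/mol at B3LYP-D3(BJ)/def2-TZVP: within that allowance.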